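Two molecules stand on the board, and both paths start from them: the azide `CC[N:7]=[N+:4]=[N-:3]` and the cyclopropene `C[C:9]1=[CH:5]C1`. Let us read the labels with care. The ethyl group sits on N7, N4 is the middle nitrogen, and N3 is the terminal one. In the three-membered ring, C9 carries the methyl group, C5 carries a hydrogen, and C5-C9 is the double bond. The azide has two ends that can bond and the double bond has two carbons, so there are two ways to pair them, and that is the fork.

One pairing puts the methyl-bearing carbon at terminal nitrogen: `CC[N:7]=[N+:4]=[N-:3].C[C:9]1=[CH:5]C1>>CC[N:7]1[N:4]=[N:3][C@:9]2(C)C[C@H:5]12`. Here N7-C5 forms, N3-C9 forms, and C5-C9 drops to a single bond. The other pairing puts the methyl-bearing carbon at substituted nitrogen, the nitrogen that holds the ethyl group: `CC[N:7]=[N+:4]=[N-:3].C[C:9]1=[CH:5]C1>>CC[N:7]1[N:4]=[N:3][C@@H:5]2C[C@:9]12C`. Here N7-C9 forms, N3-C5 forms, and C9-C5 drops to a single bond. On both paths N7-N4 drops to a single bond as well. Each product has a ring of five atoms, made of N7, N4, N3, C5 and C9, fused to the three-membered ring.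

Three questions go on the board. How close do the new partners stand at each transition state? How high is each barrier? And where, if anywhere, do the two paths part ways, in the bonds, in the charges or in the energies?

We fix our terms now, ahead of any talk of progress: bond orders are Wiberg bond orders in the IAO basis and charges are IAO charges, at B3LYP-D3(BJ)/def2-SVP.

We start with the pairing that joins the methyl-bearing carbon to the terminal nitrogen. The reacting atoms form a ring of five atoms, and the optimised structure has N7-C5 at 2.23 Å and N3-C9 at 2.27 Å at the transition state of the methyl-bearing carbon at terminal nitrogen path. The other pairing also brings its reacting atoms into a ring of five atoms, and there the calculation has N7-C9 at 2.25 Å and N3-C5 at 2.24 Å at the transition state of the methyl-bearing carbon at substituted nitrogen path.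

Now the energies: barriers are counted from the separated molecules; unless something else is named they are given in electronic energy, in the gas phase, at ωB97M-V/def2-TZVP//B3LYP-D3(BJ)/def2-SVP. With that agreed, we write up the two barriers: the barrier in electronic energy above the separated molecules at ωB97M-V/def2-TZVP//B3LYP-D3(BJ)/def2-SVP in the gas phase on the methyl-bearing carbon at substituted nitrogen path, 15.0 kcal/mol, and that on the methyl-bearing carbon at terminal nitrogen path, 15.9 kcal/mol, are about the same. Setting them side by side, the barrier in electronic energy above the separated molecules at ωB97M-V/def2-TZVP//B3LYP-D3(BJ)/def2-SVP in the gas phase of the methyl-bearing carbon at terminal nitrogen path and that of the methyl-bearing carbon at substituted nitrogen path lie 0.9 kcal/mol apart, which counts as about the same. Do these two barriers give us a verdict? The methyl-bearing carbon at substituted nitrogen path and the methyl-bearing carbon at terminal nitrogen path lie too close to name a winner.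

Back to the structures, one question at a time. How do the two new bonds of each path stand against each other? At the transition state of the methyl-bearing carbon at terminal nitrogen path, N7-C5 and N3-C9 are about equally far along. In the other pairing, at the transition state of the methyl-bearing carbon at substituted nitrogen path, N3-C5 and N7-C9 are about equally far along. And where do the saddle points lie along the paths? The transition state is early in both paths.

Next we look at the nitrogens that take on the new bonds: the two paths are about the same in the charge on N7 and the charge on N3, all at the transition state. The two ring carbons deserve their own line. One saddle point has C5 with a charge of -0.15 e at the transition state of the methyl-bearing carbon at terminal nitrogen path and C9 with a charge of 0.00 e. The other has C5 with a charge of -0.18 e at the transition state of the methyl-bearing carbon at substituted nitrogen path and C9 with a charge of 0.04 e.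

What about the far end of each reaction, the fused products `CCN1N=N[C@]2(C)C[C@H]12` and `CCN1N=N[C@@H]2C[C@@]21C`? In the calculation, the reaction energy in electronic energy between the separate, relaxed molecules of the two sides at ωB97M-V/def2-TZVP//B3LYP-D3(BJ)/def2-SVP in the gas phase on the methyl-bearing carbon at substituted nitrogen path, -55.1 kcal/mol, and that on the methyl-bearing carbon at terminal nitrogen path, -55.3 kcal/mol, are about the same.

The board takes one further pair of barriers. There we write a 10.5 kcal/mol barrier in electronic energy above the separated molecules at B3LYP-D3(BJ)/def2-SVP in the gas phase on the methyl-bearing carbon at terminal nitrogen path. Beside it we write a 9.5 kcal/mol barrier in electronic energy above the separated molecules at B3LYP-D3(BJ)/def2-SVP in the gas phase on the methyl-bearing carbon at substituted nitrogen path.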